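Bonds to make and break in `COc1cccc([Si:5](C)(C)[CH2:7][C:1]#[N:4])c1>>COc1cccc([Si:5](C)(C)[N:4]=[C:1]=[CH2:7])c1`: Si5-N4 forms, Si5-C7 breaks. Silicon starts on the methylene carbon C7 and ends on the nitrogen N4, and the aryl ring with its methoxy group and the two methyl groups stay on silicon throughout. C7-C1 rises to a double bond. C1-N4 is drawn triple on the left and double on the right.

As drawn, from left to right, this step is a 1,3 shift of silicon from carbon to nitrogen in alpha-silyl nitriles.

Open questions for my later self. How high is the saddle point that carries silicon across? What happens to that height as each thermal term goes in? And where does the path end, measured against where it began?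

One saddle point can carry several correct numbers. For these notes, the level is ωB97M-V/def2-TZVP//B3LYP-D3(BJ)/def2-SVP in the gas phase, the energies are given in electronic energy and a barrier is counted from the reactant at its lowest located minimum, unless something else is named. Start from the bare electronic energy: the step has a barrier of 52.7 kcal/mol above the reactant at its lowest located minimum, in electronic energy at ωB97M-V/def2-TZVP//B3LYP-D3(BJ)/def2-SVP in the gas phase.

Zero-point energy is the vibrational energy that a molecule keeps even at absolute zero. With that term included, the step has a barrier of 51.1 kcal/mol above the reactant at its lowest located minimum, in electronic energy with zero-point energy at ωB97M-V/def2-TZVP//B3LYP-D3(BJ)/def2-SVP in the gas phase.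

Enthalpy is next on my way through the kinds of energy, and here the barrier, counted from the reactant at its lowest located minimum, falls by 1.8 kcal/mol when enthalpy takes the place of electronic energy at B3LYP-D3(BJ)/def2-SVP in the gas phase. In those same terms the step shows a barrier of 50.9 kcal/mol above the reactant at its lowest located minimum, in enthalpy at ωB97M-V/def2-TZVP//B3LYP-D3(BJ)/def2-SVP in the gas phase.

Now free energy, where the step has a barrier of 51.3 kcal/mol above the reactant at its lowest located minimum, in free energy (harmonic, 1 atm) at ωB97M-V/def2-TZVP//B3LYP-D3(BJ)/def2-SVP in the gas phase. Handling the low modes differently, the calculation arrives at a barrier of 51.5 kcal/mol above the reactant at its lowest located minimum, in free energy (low modes after Grimme, 1 atm) at ωB97M-V/def2-TZVP//B3LYP-D3(BJ)/def2-SVP in the gas phase.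

The standard state is the last thing to vary. For the harmonic treatment, that choice leaves the step with a barrier of 51.3 kcal/mol above the reactant at its lowest located minimum, in free energy (harmonic, 1 M) at ωB97M-V/def2-TZVP//B3LYP-D3(BJ)/def2-SVP in the gas phase. For the low-mode treatment, the step carries a barrier of 51.5 kcal/mol above the reactant at its lowest located minimum, in free energy (low modes after Grimme, 1 M) at ωB97M-V/def2-TZVP//B3LYP-D3(BJ)/def2-SVP in the gas phase.

Now the end of the path, for the third question.

The step has a reaction energy of 9.4 kcal/mol between the minima at the two ends of the path, in electronic energy at ωB97M-V/def2-TZVP//B3LYP-D3(BJ)/def2-SVP in the gas phase.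

The path shows a reaction energy of 7.9 kcal/mol between the minima at the two ends of the path, in electronic energy at B3LYP-D3(BJ)/def2-SVP in the gas phase.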